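`N#Cc1cccc([N:4]=[N+:7]=[N-:3])c1.C[C:1]#[CH:5]>>C[c:1]1[n:4](-c2cccc(C#N)c2)[n:7][n:3][cH:5]1`

`CC(C)[N:4]=[N+:7]=[N-:3].C[C:1]#[CH:5]>>CC(C)[n:4]1[n:7][n:3][cH:5][c:1]1C`

The two reactions drawn here belong to one class: read from left to right, each is a 1,3-dipolar cycloaddition of an azide to an alkyne.

Same in both reactions: the alkyne, propyne, with its methyl group on C1 and its hydrogen on C5, and the azide chain of N4, N7 and N3, where N7 is the middle nitrogen with the formal plus charge and N3 the terminal nitrogen with the formal minus charge. Two bonds form in each reaction, N4-C1 and N3-C5, and as drawn neither reaction breaks a bond outright: the azide chain and the carbon-carbon triple bond both end up inside the new ring. The one change is the group on N4, an atom that takes on one of the new bonds. In the 3-cyanophenyl member that group is a benzene ring joined to N4 through one ring carbon, with a cyano group meta to that carbon. In the isopropyl member it is a saturated three-carbon group joined to N4 through its middle carbon, the one bearing two methyl groups. Each product is a triazole, a five-membered ring of N4, N7, N3, C5 and C1. The group from the azide stays on N4, the methyl group stays on C1 right next to it, and C5 keeps its hydrogen.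

One set of geometries, from B3LYP-D3(BJ)/def2-SVP, serves both levels; electronic energy and the gas phase hold for every barrier here; gaps of 1.0 kcal/mol or less are left uncalled; for either member a barrier is the height above the separated molecules. At B3LYP-D3(BJ)/def2-SVP the barrier is 13.7 kcal/mol for the 3-cyanophenyl member and 14.8 kcal/mol for the isopropyl member: the 3-cyanophenyl member has the lower one, by 1.1 kcal/mol. At ωB97M-V/def2-TZVP the calculation gives 19.8 kcal/mol for the 3-cyanophenyl member and 20.6 kcal/mol for the isopropyl member: the two lie 0.8 kcal/mol apart, too close to call. With the change of level the 3-cyanophenyl member's barrier moves by +6.1 kcal/mol and the isopropyl member's by +5.8 kcal/mol; the gap, the isopropyl member's barrier less the 3-cyanophenyl member's, goes from +1.1 kcal/mol to +0.8 kcal/mol: a move of 0.3 kcal/mol. Taking the counted pairs of the class together, 420 pairs of 327 reactions, barriers move by 6.0 kcal/mol in the median, gaps by 0.4 kcal/mol, each taken without its sign; in eight of ten pairs the gap moves by 0.7 kcal/mol at most; the order that is called at B3LYP-D3(BJ)/def2-SVP, in 226 pairs, stands at ωB97M-V/def2-TZVP in 192, is turned round in 1 and is too close to call in 33; this pair is one of those counted. Should a further pair of this class come up, take the gap at B3LYP-D3(BJ)/def2-SVP as the estimate of the gap at ωB97M-V/def2-TZVP, usually to within 0.7 kcal/mol; against a gap's 0.4 kcal/mol, a barrier's own median move is 6.0 kcal/mol: twice as much or more; these numbers are on the change of level alone, not on how true either level is. The gap of this pair moves by 0.3 kcal/mol, which lies within the 0.7 kcal/mol of eight in ten; the 3-cyanophenyl member has the lower barrier at B3LYP-D3(BJ)/def2-SVP; at ωB97M-V/def2-TZVP the two are too close to call.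

How often such an estimate holds was counted on some computed cases of the class; for further cases it may hold less often.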